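The bond to be made in `C/[CH:4]=[C:2](/O)[C:9](=O)[CH2:3]N>>C[C@H:4]([C:2](O)=[C:9]=O)[CH2:3]N` is C3-C4, and the bond to be broken is C3-C9. Its class: steps of two public data sets, computed anew, in which bonds between the same elements form, break and change their order in the same pattern. The reactant is an open chain of five carbon atoms, neutral as drawn. One end is a methyl group on C4; the other end is C3, a methylene carbon that bears the amino group. C4 carries one hydrogen besides the methyl group and is joined to C2 by a double bond. C2 bears a hydroxy group and is joined by a single bond to C9, so this part of the chain is an enol. C9 is a ketone carbon: it carries a doubly bonded oxygen and stands between C2 and C3. The double bond is drawn with a defined geometry, the methyl group on C4 and the hydroxy group on C2 lying trans to each other. The aminomethyl unit, C3 with its two hydrogens and its amino group, stays intact and changes partner from C9 to C4, two atoms along the chain. In the same step C2-C4 drops to a single bond and C9-C2 rises to a double bond. At the saddle point the reacting atoms C2, C3, C4 and C9 form a ring of four atoms. The product is a ketene that keeps the hydroxy group on C2, with C9 now bound to C2 and its oxygen alone; C4, now bearing hydrogen, the methyl group, C2 and C3, is a stereocentre. Barriers from the minimum at the reactant end of the path, in electronic energy, in the gas phase, on geometries optimised at B3LYP-D3(BJ)/def2-SVP. At B3LYP/def2-SVP this step's barrier is 86.8 kcal/mol, at B3LYP-D3(BJ)/def2-SVP 85.8 kcal/mol: a move by -1.0 kcal/mol. For that change the class's median is -0.4 kcal/mol over 808 steps computed alike; eight of ten lie between -1.4 kcal/mol and +0.4 kcal/mol; this step lies inside that span. The class's median move, -0.4 kcal/mol, is small: what counts on a next step of this class computed alike is the allowance: the barrier at B3LYP/def2-SVP with the median added came within 1.0 kcal/mol of the barrier at B3LYP-D3(BJ)/def2-SVP in eight of ten or more of these steps. This step's own sum, 86.4 kcal/mol, misses its barrier at B3LYP-D3(BJ)/def2-SVP by 0.6 kcal/mol: within the allowance; with nothing added the two barriers lie 1.0 kcal/mol apart; this step is itself among the 808 steps counted.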